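Look at what sits on the reacting atoms before anything else. The azide `[N-:8]=[N+:4]=[N:3]c1ccccc1Cl` has three nitrogens in a row: N3 carries the phenyl ring with its ortho chlorine, N4 stands in the middle and N8 is the bare end. The alkene `[CH2:7]=[C:9](C)[N+](=O)[O-]` has a methyl and a nitro group on C9, and C7 is a plain methylene end.

These two partners can join in two ways. One way, drawn as `Clc1ccccc1[N:3]=[N+:4]=[N-:8].C[C:9]([N+](=O)[O-])=[CH2:7]>>C[C@:9]1([N+](=O)[O-])[N:8]=[N:4][N:3](c2ccccc2Cl)[CH2:7]1`, makes N3-C7 and N8-C9, with the substituted carbon at the terminal nitrogen. The other way, drawn as `Clc1ccccc1[N:3]=[N+:4]=[N-:8].C[C:9]([N+](=O)[O-])=[CH2:7]>>C[C@:9]1([N+](=O)[O-])[N:3](c2ccccc2Cl)[N:4]=[N:8][CH2:7]1`, makes N3-C9 and N8-C7, with the substituted carbon at the substituted nitrogen. Both products hold a five-membered ring of three nitrogens and two carbons, and both keep the aryl ring on N3. They differ in what stands next to what. In one product the carbon with the nitro group is bonded to N8, and the methylene sits on the aryl-bearing nitrogen. In the other product the carbon with the nitro group is bonded directly to the aryl-bearing nitrogen, and the methylene sits on N8.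

From the structures the forecaster reasoned that the nitro group would make the alkene very electron-poor. It reasoned that the filled orbital of the azide and the empty orbital of the alkene would control the matter. The forecaster expected that the filled orbital would be largest on N8 (a mistake, since in an azide it is largest on the substituted nitrogen, here N3) and that the empty orbital would be largest on C7. On that premise, pairing large with large should join N8 to C7 and N3 to C9. The aryl group on N3 and the methyl and nitro groups on C9 should get in each other's way. The forecaster judged that this would reduce the electronic preference and would leave it standing. The forecaster expected that the path with the substituted carbon at the substituted nitrogen would have the lower barrier.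

A word on the energies: unless something else is named, an energy here is an electronic energy at ωB97M-V/def2-TZVP on geometries from B3LYP-D3(BJ)/def2-SVP in the gas phase, and a barrier is counted from the separated molecules. Now the barriers. The blind forecast that the substituted carbon at substituted nitrogen path would have the lower barrier does not hold: the barrier in electronic energy above the separated molecules at ωB97M-V/def2-TZVP//B3LYP-D3(BJ)/def2-SVP in the gas phase on the substituted carbon at substituted nitrogen path, 14.8 kcal/mol, and that on the substituted carbon at terminal nitrogen path, 15.2 kcal/mol, are about the same.

Next come the two transition states, each with the reacting atoms in a ring of five atoms. Bond orders are Wiberg bond orders in the IAO basis, at B3LYP-D3(BJ)/def2-SVP. Take the new bonds one path at a time. N3-C7 has made 40% of its change in bond order at the transition state of the substituted carbon at terminal nitrogen path, and N8-C9 has made 32% of its change in bond order. On the other path, N3-C9 has made 28% of its change in bond order at the transition state of the substituted carbon at substituted nitrogen path, and N8-C7 has made 45% of its change in bond order. Set side by side, the mean share of their change in bond order that the two forming bonds have made at the transition state of the substituted carbon at substituted nitrogen path, 36%, and that at the transition state of the substituted carbon at terminal nitrogen path, 36%, are about the same. For the balance between the two new bonds, the synchronicity at the transition state of the substituted carbon at terminal nitrogen path, 0.89, is larger than that at the transition state of the substituted carbon at substituted nitrogen path, 0.77. As for the place of the saddle point along the way, the transition state is early in both paths.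

Back to the gap between the barriers. The barrier in electronic energy above the separated molecules at ωB97M-V/def2-TZVP//B3LYP-D3(BJ)/def2-SVP in the gas phase of the substituted carbon at terminal nitrogen path and that of the substituted carbon at substituted nitrogen path lie 0.4 kcal/mol apart, which counts as about the same. The substituted carbon at substituted nitrogen path and the substituted carbon at terminal nitrogen path lie too close to name a winner.

The products come next. The reaction energy in electronic energy between the separate, relaxed molecules of the two sides at ωB97M-V/def2-TZVP//B3LYP-D3(BJ)/def2-SVP in the gas phase on the substituted carbon at terminal nitrogen path, -31.4 kcal/mol, is higher than that on the substituted carbon at substituted nitrogen path, -32.7 kcal/mol.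

The method behind the geometries gives its own pair of barriers: the barrier in electronic energy above the separated molecules at B3LYP-D3(BJ)/def2-SVP in the gas phase on the substituted carbon at terminal nitrogen path, 10.7 kcal/mol, is higher than that on the substituted carbon at substituted nitrogen path, 8.9 kcal/mol.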